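`CCC(=O)c1ccc(-[n:9]2[n:6][n:5][c:7](C)[n:3]2)cc1`

Note to self: one saddle point, several correct barriers, so keep them apart. Start with the drawing. The ring has five atoms: N9, N6, N5, C7 and N3. N9 carries the aryl ring, which has an ethyl ketone at its para position, and C7 carries the methyl group. N6 and N5 carry no substituent, and N3 sits between C7 and N9.

The reaction as drawn: `CCC(=O)c1ccc(-[n:9]2[n:6][n:5][c:7](C)[n:3]2)cc1>>CCC(=O)c1ccc([N-:9][N+:3]#[C:7]C)cc1.[N:6]#[N:5]`.

As drawn, from left to right, this step is a loss of dinitrogen from a 2,5-disubstituted tetrazole to a nitrile imine.

Two ring bonds break, C7-N5 and N9-N6. The atoms N6 and N5 leave as `N#N`. The atoms N9, N3 and C7 stay behind as a chain in `C[C:7]#[N+:3][N-:9]c1ccc(C(=O)CC)cc1`, with a negative charge drawn on N9, a positive charge on N3, and a triple bond drawn between N3 and C7.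

What is open? How high does the saddle point stand above the tetrazole? What happens to that figure from one kind of energy to the next? What happens when the geometries stay put and the level of theory changes? And where does the step end?

Barriers are counted from the minimum at the reactant end of the path; unless something else is named they are given in electronic energy, in the gas phase, at ωB97M-V/def2-TZVP//B3LYP-D3(BJ)/def2-SVP. On that footing, this step has a barrier of 45.5 kcal/mol in electronic energy above the minimum at the reactant end of the path at ωB97M-V/def2-TZVP//B3LYP-D3(BJ)/def2-SVP in the gas phase.

Now the kinds of energy, starting from that bare electronic figure. Zero-point energy is the vibrational energy that a molecule retains even at absolute zero. With that term included, the step has a barrier of 42.0 kcal/mol in electronic energy with zero-point energy above the minimum at the reactant end of the path at ωB97M-V/def2-TZVP//B3LYP-D3(BJ)/def2-SVP in the gas phase. For the shift itself, going from electronic energy to electronic energy with zero-point energy at B3LYP-D3(BJ)/def2-SVP in the gas phase lowers the barrier, counted from the minimum at the reactant end of the path, by 3.5 kcal/mol.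

Enthalpy is the next kind, and here the calculation finds a barrier of 42.6 kcal/mol in enthalpy above the minimum at the reactant end of the path at ωB97M-V/def2-TZVP//B3LYP-D3(BJ)/def2-SVP in the gas phase. As a shift, going from electronic energy to enthalpy at B3LYP-D3(BJ)/def2-SVP in the gas phase lowers the barrier, counted from the minimum at the reactant end of the path, by 2.9 kcal/mol.

Free energy comes after that, with a barrier of 41.3 kcal/mol in free energy (harmonic, 1 atm) above the minimum at the reactant end of the path at ωB97M-V/def2-TZVP//B3LYP-D3(BJ)/def2-SVP in the gas phase. The shift reads like this: going from electronic energy to free energy (harmonic, 1 atm) at B3LYP-D3(BJ)/def2-SVP in the gas phase lowers the barrier, counted from the minimum at the reactant end of the path, by 4.2 kcal/mol.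

Two choices remain inside free energy. The treatment of the low modes brings a barrier of 41.3 kcal/mol in free energy (low modes after Grimme, 1 atm) above the minimum at the reactant end of the path at ωB97M-V/def2-TZVP//B3LYP-D3(BJ)/def2-SVP in the gas phase. The standard state brings a barrier of 41.3 kcal/mol in free energy (harmonic, 1 M) above the minimum at the reactant end of the path at ωB97M-V/def2-TZVP//B3LYP-D3(BJ)/def2-SVP in the gas phase. With both choices made, the entry is a barrier of 41.3 kcal/mol in free energy (low modes after Grimme, 1 M) above the minimum at the reactant end of the path at ωB97M-V/def2-TZVP//B3LYP-D3(BJ)/def2-SVP in the gas phase.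

Next, the structures stay fixed and the method changes. With the saddle point and the minima on both sides kept as optimised at B3LYP-D3(BJ)/def2-SVP, the barrier in electronic energy above the minimum at the reactant end of the path in the gas phase comes to 37.7 kcal/mol at B3LYP-D3(BJ)/def2-SVP, 37.2 kcal/mol at B3LYP-D3(BJ)/6-31G(d), 46.4 kcal/mol at M06-2X/6-31G(d), 45.5 kcal/mol at ωB97X-D/def2-TZVP and 45.5 kcal/mol at ωB97M-V/def2-TZVP.

Taking the shifts one at a time, set against B3LYP-D3(BJ)/def2-SVP, B3LYP-D3(BJ)/6-31G(d)//B3LYP-D3(BJ)/def2-SVP moves the barrier, counted from the minimum at the reactant end of the path, by 0.5 kcal/mol, which counts as about the same, both in electronic energy in the gas phase. Next in line, set against B3LYP-D3(BJ)/def2-SVP, M06-2X/6-31G(d)//B3LYP-D3(BJ)/def2-SVP raises the barrier, counted from the minimum at the reactant end of the path, by 8.7 kcal/mol, both in electronic energy in the gas phase. Last of the three, set against B3LYP-D3(BJ)/def2-SVP, ωB97X-D/def2-TZVP//B3LYP-D3(BJ)/def2-SVP raises the barrier, counted from the minimum at the reactant end of the path, by 7.8 kcal/mol, both in electronic energy in the gas phase.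

That leaves the far end of the path, where the aryl chain and dinitrogen appear.

The path ends with a reaction energy in electronic energy between the minima at the two ends of the path at B3LYP-D3(BJ)/def2-SVP in the gas phase that comes to 16.5 kcal/mol.

The calculation also reports a reaction energy in electronic energy between the minima at the two ends of the path at ωB97M-V/def2-TZVP//B3LYP-D3(BJ)/def2-SVP in the gas phase that comes to 18.4 kcal/mol.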